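Notes to self on a pair of amide migrations. Start with what is drawn. The methyl member is `C/[C:5](O)=[C:3](\C)[C:8](=[O:6])[NH2:9]` and it goes to `C[C@:5](O)([C:3](C)=[C:8]=[O:6])[NH2:9]`. The amino member is `C/[C:5](O)=[C:3](\N)[C:8](=[O:6])[NH2:9]` and it goes to `C[C:5](O)([C:3](N)=[C:8]=[O:6])[NH2:9]`. In each, C5 carries a methyl group and a hydroxyl group, C8 carries O6 and N9, and C3 sits between C5 and C8. C5-N9 forms and C8-N9 breaks. The reacting atoms C5, C3, C8 and N9 make a ring of four at the transition state. The varied group is on C3. C3 itself is bonded to both carbons that trade N9, and it keeps all its neighbours.

What would one guess from the drawings alone? The forecaster reasoned that the amino group would push electron density through C3 onto C5, and it reasoned that C5 would then be a poorer target for N9. It thought that the amino group should also stabilise the starting structure through conjugation that would have to be given up on ring closure. The forecaster judged that methyl would be a weak donor, so C5 should stay a better target there. It expected some payback from amino donation into the growing ketene, but it thought that this would not make up for the rest.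

Now the energies: barriers are counted from the minimum at the reactant end of the path; unless something else is named they are given in electronic energy, in the gas phase, at ωB97M-V/def2-TZVP//B3LYP-D3(BJ)/def2-SVP. On the barrier: the blind forecast that the methyl member would have the lower barrier does not hold: the barrier in electronic energy above the minimum at the reactant end of the path at ωB97M-V/def2-TZVP//B3LYP-D3(BJ)/def2-SVP in the gas phase for the methyl member, 52.2 kcal/mol, and that for the amino member, 52.2 kcal/mol, are about the same. Stated as a difference, the barrier in electronic energy above the minimum at the reactant end of the path at ωB97M-V/def2-TZVP//B3LYP-D3(BJ)/def2-SVP in the gas phase of the amino member and that of the methyl member lie 0.0 kcal/mol apart, which counts as about the same.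

Next the transition states; bond orders are Wiberg bond orders in the IAO basis and charges are IAO charges, at B3LYP-D3(BJ)/def2-SVP. The new bond to C5 comes up against the bond being given up at C8. C5-N9 is further along than C8-N9 at the transition state of the methyl member. C5-N9 is further along than C8-N9 at the transition state of the amino member. Along the path, the transition state is early in both members. Side by side, the two members are about the same in the share of its change in bond order that C5-N9 has made, the share of its change in bond order that C8-N9 has made, the charge on C5 and the charge on N9, all at the transition state. C8 is the neighbour of C3 that is worth a separate look: the charge on C8 at the transition state of the amino member, 0.34 e, is more negative than that at the transition state of the methyl member, 0.37 e. As for where the step ends, the reaction energy in electronic energy between the minima at the two ends of the path at ωB97M-V/def2-TZVP//B3LYP-D3(BJ)/def2-SVP in the gas phase for the methyl member, 22.6 kcal/mol, is lower than that for the amino member, 28.0 kcal/mol. For the geometry's own level the calculation gives a barrier of 53.1 kcal/mol in electronic energy above the minimum at the reactant end of the path at B3LYP-D3(BJ)/def2-SVP in the gas phase for the methyl member. The calculation then gives a barrier of 53.7 kcal/mol in electronic energy above the minimum at the reactant end of the path at B3LYP-D3(BJ)/def2-SVP in the gas phase for the amino member.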